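`Cl[C:8]([CH:2]=[CH2:9])=[CH2:4].CN(C)C(=O)C[CH:6]=[O:7]`

The question is what changing the group on the aldehyde from 4-bromophenyl to dimethylcarbamoyl does to the barrier of this ring closure and to its transition state.

Both aldehydes carry a methylene on the carbonyl carbon C6, and the diene `Cl[C:8]([CH:2]=[CH2:9])=[CH2:4]` carries chlorine on C8, the inner carbon next to C4. The aldehydes are `CN(C)C(=O)C[CH:6]=[O:7]` for the dimethylcarbamoyl member and `Brc1ccc(C[CH:6]=[O:7])cc1` for the 4-bromophenyl member. The one change sits on that methylene, and neither group touches a reacting atom directly. In the reaction `Cl[C:8]([CH:2]=[CH2:9])=[CH2:4].CN(C)C(=O)C[CH:6]=[O:7]>>CN(C)C(=O)C[C@@H:6]1[CH2:4][C:8](Cl)=[CH:2][CH2:9][O:7]1`, C4-C6 and C9-O7 form, and the product holds a ring of six atoms. C6-O7 drops to a single bond, C8-C2 rises to a double bond, and C4-C8 and C2-C9 drop to single bonds.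

From the structures alone, the forecaster reasoned that the methylene would insulate both groups from the aldehyde. It reasoned that the dimethylcarbamoyl group would still drain some electron density from the aldehyde. That should sharpen the electrophilicity at C6 and O7 and give that member the lower barrier. The 4-bromophenyl ring was thought to be nearly neutral inductively at that distance. The forecaster expected a small gap between the two barriers, with both groups remote from the reacting atoms.

The setting, unless another is named: electronic energy, ωB97M-V/def2-TZVP//B3LYP-D3(BJ)/def2-SVP, the gas phase, with a barrier measured from the separated molecules. On the direction of the effect, the blind forecast that the dimethylcarbamoyl member would have the lower barrier holds: the barrier in electronic energy above the separated molecules at ωB97M-V/def2-TZVP//B3LYP-D3(BJ)/def2-SVP in the gas phase for the dimethylcarbamoyl member, 21.4 kcal/mol, is lower than that for the 4-bromophenyl member, 24.0 kcal/mol. The blind forecast of 1.5 kcal/mol for the gap by which the dimethylcarbamoyl member would lie below the other, both barriers taken in electronic energy above the separated molecules at ωB97M-V/def2-TZVP//B3LYP-D3(BJ)/def2-SVP in the gas phase, came out 1.1 kcal/mol too small, which counts as a hit. Passing from one member to the other in the calculation, the barrier in electronic energy above the separated molecules at ωB97M-V/def2-TZVP//B3LYP-D3(BJ)/def2-SVP in the gas phase of the 4-bromophenyl member lies 2.6 kcal/mol above that of the dimethylcarbamoyl member.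

Now the transition state, endo in both members, with six atoms in the reacting ring. The changed group stands nearest C6. The bond to ask about next is C4-C6. The optimised structures have C4-C6 at 2.03 Å at the transition state of the dimethylcarbamoyl member and C4-C6 at 2.00 Å at the transition state of the 4-bromophenyl member. The other forming bond comes next: C9-O7 at the transition state of the dimethylcarbamoyl member, 2.02 Å, is shorter than that bond at the transition state of the 4-bromophenyl member, 2.09 Å.

How far have the bonds come? The bond orders are of Wiberg's kind, in the IAO basis, at B3LYP-D3(BJ)/def2-SVP. On this measure, the mean share of their change in bond order that the two forming bonds have made at the transition state of the dimethylcarbamoyl member, 43%, and that at the transition state of the 4-bromophenyl member, 42%, are about the same. For the evenness of the two forming bonds, the synchronicity at the transition state of the dimethylcarbamoyl member, 0.87, is larger than that at the transition state of the 4-bromophenyl member, 0.79. Within the second member, at the transition state of the 4-bromophenyl member, C9-O7 is less advanced than C4-C6. Along the path, the transition state is central in both members.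

At the end of the step, the reaction energy in electronic energy between the separate, relaxed molecules of the two sides at ωB97M-V/def2-TZVP//B3LYP-D3(BJ)/def2-SVP in the gas phase for the dimethylcarbamoyl member, -30.0 kcal/mol, and that for the 4-bromophenyl member, -30.3 kcal/mol, are about the same. For comparison, the geometries' own method gives this: the barrier in electronic energy above the separated molecules at B3LYP-D3(BJ)/def2-SVP in the gas phase for the 4-bromophenyl member, 16.9 kcal/mol, is higher than that for the dimethylcarbamoyl member, 15.6 kcal/mol.

Does the C9-O7 distance at the transition state go along with the barrier in this pair?

In this pair the lower barrier in electronic energy above the separated molecules at ωB97M-V/def2-TZVP//B3LYP-D3(BJ)/def2-SVP in the gas phase goes with the shorter C9-O7 distance at the transition state.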